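`CO[C:5]1=[CH:7][C:1](=O)[C@@H:4]1C1CC1`

The reactant is drawn as a four-membered carbon ring that carries a carbonyl group, a methoxy group and a cyclopropyl group. The carbonyl carbon is C1. Its ring neighbours are C7, which bears one hydrogen, and C4, the one saturated ring carbon, which bears the cyclopropyl group and one hydrogen and is a drawn stereocentre. The methoxy group sits on C5, the ring carbon joined to both C4 and C7, and the drawn ring double bond runs between C5 and C7. The step as written is `CO[C:5]1=[CH:7][C:1](=O)[C@@H:4]1C1CC1>>CO/[C:5]([CH:7]=[C:1]=O)=[CH:4]\C1CC1`.

The step drawn here, read from left to right, is an electrocyclic ring opening of a cyclobutenone to a vinylketene.

The bonds at stake can be read from the two sides of the drawing. One bond breaks: C1-C4. C7-C5 drops to a single bond, C5-C4 rises to a double bond and C1-C7 rises to a double bond. C1 thus stands in a cumulated chain between C7 and its oxygen. The methoxy group stays on C5 and the cyclopropyl group stays on C4, and the product is drawn with these two groups on the same side of the C5-C4 double bond. Nothing in the drawing gives an energy, and at this stage only an expectation can be offered.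

The forecaster reasoned that opening the four-membered ring would pay back part of the cost of breaking a carbon-carbon single bond. It reasoned that the cyclopropyl group should turn outward and take a small amount off the barrier. The forecaster argued that giving up the carbonyl group for a ketene would cost part of the gain from the ring opening. The forecaster concluded that the step should be close to thermoneutral. The bond cleavage and the reorganisation of the double bonds were expected to run as one concerted event. The forecaster judged that such a step would have a transition state of intermediate geometry, which it called central. One smooth ascent and one descent through a single saddle would be the expected profile, with no hidden intermediate and no shoulder.

Two conventions apply from here on. Unless something else is named, an energy here is an electronic energy at B3LYP-D3(BJ)/def2-SVP in the gas phase, and a barrier is counted from the minimum at the reactant end of the path. By bond order is meant the Wiberg bond order in the IAO basis, by charge the IAO charge.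

The bond to follow along the stretch of the path in which the bonds change is C1-C4, the link between the carbonyl carbon and the carbon that bears the cyclopropyl group. How long is it close to the reactant end of that stretch? 3% into the stretch of the path in which the bonds change, the electronic energy at B3LYP-D3(BJ)/def2-SVP in the gas phase stands at 8.8 kcal/mol above the minimum at the reactant end of the path; C1-C4 is 1.66 Å long (bond order 0.84).

Where along this stretch does the saddle point lie? The transition state comes at 55% of the stretch of the path in which the bonds change. For the breaking bond alone, C1-C4 reaches half of its change at 50% of that stretch. The blind forecast that the transition state would be central holds: judged by how far the bond changes have come, the transition state is central.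

How high is that saddle point? It carries a barrier of 22.6 kcal/mol in electronic energy above the minimum at the reactant end of the path at B3LYP-D3(BJ)/def2-SVP in the gas phase. Beside it stands a barrier of 26.6 kcal/mol in electronic energy above the minimum at the reactant end of the path at ωB97M-V/def2-TZVP//B3LYP-D3(BJ)/def2-SVP in the gas phase. For the height of the step, the blind forecast of 27.0 kcal/mol for the barrier in electronic energy above the minimum at the reactant end of the path at B3LYP-D3(BJ)/def2-SVP in the gas phase lies 4.4 kcal/mol over the calculated value.

Past the saddle point the look goes back to the same breaking bond, now on the far side of the barrier. 76% into the stretch of the path in which the bonds change, the electronic energy at B3LYP-D3(BJ)/def2-SVP in the gas phase stands at 18.6 kcal/mol above the minimum at the reactant end of the path; C1-C4 is 2.38 Å long (bond order 0.16). At 76% of that stretch the path is not yet at its end: the energy there lies 14.0 kcal/mol above the minimum at the product end of the path. The step carries a 4.6 kcal/mol reaction energy in electronic energy between the minima at the two ends of the path at B3LYP-D3(BJ)/def2-SVP in the gas phase. At this level and between these minima, the step is more uphill than the nearly thermoneutral one that the forecaster expected. The blind forecast that the path would run in one stage holds: the path has a single stage.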